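In `O=[N+]([O-])c1ccc([C:4](=[O:3])/[CH:7]=[C:1](/C(F)(F)F)[O:8][SiH3:6])cc1>>O=[N+]([O-])c1ccc(/[C:4]([O:3][SiH3:6])=[CH:7]/[C:1](C(F)(F)F)=[O:8])cc1`, the bond to be made is O3-Si6 and the bond to be broken is O8-Si6. The step drawn here, read from left to right, is a 1,5-shift of a silyl group between the two oxygens of a silyl enol ether of a 1,3-dicarbonyl compound.

The reactant has a chain of three carbons, C4, C7 and C1, with an oxygen on each end carbon. C4 carries O3 as a carbonyl oxygen, and its other substituent is a benzene ring with a nitro group in the para position. C7 is the middle carbon and bears one hydrogen; it is joined to C4 by a single bond and to C1 by a double bond. C1 carries a trifluoromethyl group and O8, and O8 holds the silyl group. Si6 bears three hydrogens and has O8 as its one other neighbour. As drawn, O8 and C4 stand on the same side of the C7-C1 double bond.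

Four other bonds change, all of them within the chain and its two oxygens. C4-C7 rises to a double bond and C1-O8 rises to a double bond, while O3-C4 drops to a single bond and C7-C1 drops to a single bond. The hydrogen on C7, the benzene ring, the nitro group and the trifluoromethyl group stay where they are drawn. In the product, O3 holds the silyl group and C4 bears O3, the benzene ring and a double bond to C7. C1 is now a carbonyl carbon with O8 as its oxygen and the trifluoromethyl group as its substituent. As drawn, O3 and C1 stand on the same side of the C4-C7 double bond.

The geometries come from B3LYP-D3(BJ)/def2-SVP; the barriers, electronic energies in the gas phase, count from the reactant at its lowest located minimum. Between B3LYP/def2-SVP and B3LYP-D3(BJ)/def2-SVP this step's barrier moves by -0.3 kcal/mol: from 6.9 kcal/mol to 6.6 kcal/mol. The 96 steps of its class computed alike show -0.3 kcal/mol in the median for that change, eight of ten between -0.8 kcal/mol and +0.4 kcal/mol: this step lies inside that span. The class's median move, -0.3 kcal/mol, is small: what counts on a next step of this class computed alike is the allowance: the barrier at B3LYP/def2-SVP with the median added came within 0.7 kcal/mol of the barrier at B3LYP-D3(BJ)/def2-SVP in eight of ten or more of these steps. For this step too the sum came within the allowance: 6.6 kcal/mol, 0.0 kcal/mol from its barrier at B3LYP-D3(BJ)/def2-SVP; with nothing added the two barriers lie 0.3 kcal/mol apart; this step is one of the 96 steps counted.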